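At the reactant end of the path, before any bond has started to change, there is one neutral molecule, a six-membered ring. The step as drawn is `O=[S@@:8]1[CH2:3][CH:9]=[CH:5][CH2:1][O:4]1>>O=[S:8]=[O:4].[CH2:3]=[CH:9][CH:5]=[CH2:1]`. The step drawn here, read from left to right, is a retro-hetero-Diels-Alder loss of sulfur dioxide from a sultine to a diene.

What is the ring made of? Going round from sulfur, S8 is bonded to the methylene carbon C3, and C3 is bonded to C9. C9 and C5 share the one carbon-carbon double bond of the ring. C5 is bonded to the methylene carbon C1, C1 to the ring oxygen O4, and O4 closes the ring at S8. A further oxygen, which carries no label, is doubly bonded to S8 outside the ring, and S8 is drawn as a stereocentre.

What stands on the reacting atoms? On the carbons there are hydrogens and nothing else: C3 and C1 carry two each, C9 and C5 one each. The two methylene ends differ in their neighbour in the ring, sulfur at C3 and oxygen at C1. The one group beyond the ring atoms is the oxygen doubly bonded to S8.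

Which bonds are lost? Two bonds break, C3-S8 and C1-O4. These are the two single bonds that tie the chain of four carbons to the sulfur and oxygen part of the ring, so the ring opens at two places and one molecule becomes two.

What becomes of the pieces of the ring? In the carbon chain, C3-C9 rises to a double bond and C5-C1 rises to a double bond, while C9-C5 drops to a single bond. The four carbons end as the diene `C=CC=C`. On the other side, O4-S8 rises to a double bond. Sulfur and its two oxygens leave as `O=S=O`, which has no stereocentre.

What shape do the reacting atoms take on the way? At the saddle point they form a ring of six atoms, and the shape is exo.

How far along the path does this saddle point lie, and where does it stand among its like?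

Counted from the minimum at the reactant end of the path, the energies are electronic, at B3LYP-D3(BJ)/def2-SVP in the gas phase; how far a bond has come is measured by the share made of its change in Wiberg bond order from end to end of the path. This step's barrier is 21.2 kcal/mol and its reaction energy +9.9 kcal/mol. The saddle point in numbers: C3-S8 2.35 Å (bond order 0.39) and C1-O4 1.95 Å (bond order 0.41).

At the saddle point the two breaking bonds have come 57% of their way on the mean; its class, 63 steps computed alike, has a median of 56%, with eight of ten from 52% to 57%: this step lies at the upper edge of that span, within a point of its end. Of these steps the half with a reaction energy of +7.4 kcal/mol or under has its saddle points at a median of 54%, the other half at 56%: in this class the bonds have come less far at the saddle points of the less uphill steps; this step is of the more uphill half. The 116 classes computed alike, cut in three by their median reaction energies: in the most downhill third (-107.7 kcal/mol to -31.9 kcal/mol) the classes' saddle points lie at a median of 27%, in the middle third at 40%, in the third at the uphill end (-6.0 kcal/mol to +37.8 kcal/mol) at 51%; this step's class, at +7.4 kcal/mol, is of the last third; for related steps textbooks know this direction, the more downhill the earlier the saddle point, as the Hammond postulate. On a next step of this step's class allow for 4 points to either side of the class's median: eight of ten or more of its steps lie within that; less far the less uphill that next step is.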